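The bonds to be made and broken can be read from the drawing `C[C:6]1(C)[S:9][CH:3]=[CH:4][CH:5]=[C:1]1c1ccc(Cl)cc1>>C[C:6](C)=[C:1](c1ccc(Cl)cc1)/[CH:5]=[CH:4]\[CH:3]=[S:9]`: S9-C6 breaks, and no pair of atoms that stands apart in the reactant becomes bonded. As drawn, from left to right, this step is a six-electron ring opening of a 2H-thiopyran, in which the bond from sulfur to the saturated ring carbon breaks, to an open-chain thiocarbonyl compound with a cis middle double bond. The reactant `C[C:6]1(C)[S:9][CH:3]=[CH:4][CH:5]=[C:1]1c1ccc(Cl)cc1` holds a six-membered ring of one sulfur and five carbons, in the sequence S9, C3, C4, C5, C1, C6. S9 carries two single bonds, one to C3 and one to C6. C6 is the saturated ring carbon, and it bears two methyl groups. C1 is joined to C6 by a single bond and to C5 by a double bond, and it bears a para-chlorophenyl group. C3 and C4 share the other ring double bond, and C3, C4 and C5 each bear one hydrogen. Loss of S9-C6 opens the ring. In the product `C[C:6](C)=[C:1](/[CH:5]=[CH:4]\[CH:3]=[S:9])c1ccc(Cl)cc1`, S9-C3 rises to a double bond, and this thiocarbonyl group ends the chain, with S9 as its terminal atom. C6-C1 rises to a double bond, which places the two methyl groups on one alkene carbon and the para-chlorophenyl group on the other. C5-C4 rises to a double bond, with C1 and C3 cis across it. C1-C5 drops to a single bond, and C4-C3 drops to a single bond. Gas phase, electronic energies, barriers from the reactant at its lowest located minimum; the geometries come from B3LYP-D3(BJ)/def2-SVP. This step's barrier reads 22.2 kcal/mol at B3LYP/def2-SVP and 22.6 kcal/mol at B3LYP-D3(BJ)/def2-SVP, a move by +0.4 kcal/mol. In its class 290 steps are computed alike, median move +0.1 kcal/mol; eight of ten moves range from -0.1 kcal/mol to +0.5 kcal/mol: this step lies inside that span. A small median move, +0.1 kcal/mol: the allowance is what to mind; for a next step of this class computed alike, add the class's median to its barrier at B3LYP/def2-SVP and allow 0.4 kcal/mol either way for the barrier at B3LYP-D3(BJ)/def2-SVP: no fewer than eight of ten counted steps lay within the allowance. On this step itself the barrier at B3LYP/def2-SVP lies 0.4 kcal/mol from the one at B3LYP-D3(BJ)/def2-SVP; the median added brings it to 22.3 kcal/mol, 0.3 kcal/mol away: within the allowance. The 290 steps counted include this step. B3LYP-D3(BJ)/def2-SVP puts this step's barrier too low: on the same geometries ωB97M-V/def2-TZVP gives 30.7 kcal/mol.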